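The first partner, `N#C[C:6]#[N+:1][O-:2]`, is a short chain. C6 carries a cyano group on one side and is triply bonded to N1 on the other; N1 bears a formal positive charge and O2, at the end of the chain, a formal negative one. The second partner, `O=[N+]([O-])/[CH:9]=[CH:4]/C(F)(F)F`, is an alkene with one hydrogen on each carbon. C9 carries the nitro group, C4 the trifluoromethyl group, and the two groups are drawn trans across the double bond.

The product is `N#C[C:6]1=[N:1][O:2][C@@H:9]([N+](=O)[O-])[C@@H:4]1C(F)(F)F`. Two bonds form: C6-C4 is a new bond from the carbon end of the chain to the carbon with the trifluoromethyl group, and O2-C9 is a new bond from the oxygen end to the carbon with the nitro group. The ring as drawn has five members. The triple bond C6-N1 drops to a double bond, and the double bond C4-C9 drops to a single bond. The cyano, nitro and trifluoromethyl groups pass through unchanged as drawn.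

Several things are open. How high is the climb? Where on the path does the top stand? How long are the two new bonds at a point on the way up, and how long at a point beyond the top? Does the path hold an intermediate?

Two conventions are needed for the walk along the path. For the energies, unless something else is named, an energy here is an electronic energy at B3LYP-D3(BJ)/def2-SVP in the gas phase, and a barrier is counted from the complex of the two partners. For the bonds, bond orders are Wiberg bond orders in the IAO basis and charges are IAO charges.

The place to look at on the way up is the pair of contacts between the ends of the chain and the two alkene carbons. In the calculation, 24% into the stretch of the path in which the bonds change, the electronic energy at B3LYP-D3(BJ)/def2-SVP in the gas phase stands at 13.7 kcal/mol above the complex of the two partners; C6-C4 is 2.30 Å long (bond order 0.19), O2-C9 is 2.36 Å long (0.15).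

Where is the top? The computed path answers that the transition state lies at 33% of the stretch of the path in which the bonds change. The five reacting atoms C6, N1, O2, C9 and C4 make up the ring there, and judged by how far the bond changes have come, the transition state is early.

How high is it? The saddle point stands for a barrier in electronic energy above the complex of the two partners at B3LYP-D3(BJ)/def2-SVP in the gas phase that comes to 14.6 kcal/mol. A single-point energy on the same geometry yields a barrier in electronic energy above the complex of the two partners at ωB97M-V/def2-TZVP//B3LYP-D3(BJ)/def2-SVP in the gas phase that comes to 16.3 kcal/mol.

Is there a stop between the top and the ring? On this question, the path has a single stage.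

How does each new bond progress along the stretch? For the carbon-carbon contact, C6-C4 reaches half of its change at 45% of the stretch of the path in which the bonds change. For the oxygen-carbon contact, O2-C9 reaches half of its change at 58% of that stretch.

What remains is the far side of the top, with the same two contacts and the energy relative to the starting complex to look at. There, 75% into the stretch of the path in which the bonds change, the electronic energy at B3LYP-D3(BJ)/def2-SVP in the gas phase stands at 7.4 kcal/mol below the complex of the two partners; C6-C4 is 1.68 Å long (bond order 0.85), O2-C9 is 1.88 Å long (0.66).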